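`CC(C)/[CH:7]=[S+:4]/[O-:2].C/[CH:6]=[CH:5]\c1ccoc1>>CC(C)[C@@H:7]1[S:4][O:2][C@@H:5](c2ccoc2)[C@H:6]1C`

`CC(C)/[CH:7]=[S+:4]/[O-:2].C/[CH:6]=[CH:5]\C(F)(F)F>>CC(C)[C@H:7]1[S:4][O:2][C@H:5](C(F)(F)F)[C@@H:6]1C`

The two reactions shown share their class: either one, taken from left to right as drawn, is a 1,3-dipolar cycloaddition of a sulfine (a thiocarbonyl oxide) to an alkene.

One group separates the two drawings: C5 of the alkene bears a 3-furyl ring in the 3-furyl member and a trifluoromethyl group in the trifluoromethyl member. In either member the left-hand side holds two separate molecules. One is the sulfine, in which C7 carries an isopropyl group and is double-bonded to S4, with a formal positive charge on S4 and a formal negative charge on the attached O2. The other is the alkene, with C6 double-bonded to C5 and a methyl group on C6. The right-hand side holds one molecule, a saturated ring of five atoms in which C7, S4, O2, C5 and C6 are linked in that sequence and C6 is bonded to C7. Two bonds exist there that the left-hand side lacks: C7-C6 forms between the sulfine carbon and the methyl-bearing alkene carbon, and O2-C5 forms between the sulfine oxygen and the alkene carbon that bears the changed group. C7-S4 drops to a single bond, C6-C5 drops to a single bond, and the formal charges on S4 and O2 are gone. The changed group sits directly on C5, an atom whose bonds change: on the left-hand side C5 is an alkene carbon, and on the right-hand side it is a ring carbon bonded to O2 and C6.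

Lower means further towards the negative; at 1.0 kcal/mol or less apart, two reaction energies are too close to call; either member's reaction energy is a difference between the separate, relaxed molecules of the two sides: right-hand side less left-hand side; the same structures, those optimised at B3LYP-D3(BJ)/def2-SVP, are used at both levels; neither the kind of energy nor the medium changes: each number is an electronic reaction energy in the gas phase. At B3LYP/def2-SVP the 3-furyl member shows a reaction energy of -30.9 kcal/mol, the trifluoromethyl member one of -34.7 kcal/mol; the difference comes to 3.8 kcal/mol, and the lower value belongs to the trifluoromethyl member. Taken at B3LYP-D3(BJ)/def2-SVP, the reaction energy is -42.0 kcal/mol in the 3-furyl member's case and -44.6 kcal/mol in the trifluoromethyl member's; the difference comes to 2.6 kcal/mol, and the lower value belongs to the trifluoromethyl member. The difference, the trifluoromethyl member's reaction energy less the 3-furyl member's, is what a formal exchange would cost or give: the trifluoromethyl member's reaction forwards together with the 3-furyl member's backwards. Putting B3LYP-D3(BJ)/def2-SVP in place of B3LYP/def2-SVP shifts the 3-furyl member's reaction energy by -11.1 kcal/mol and the trifluoromethyl member's by -9.9 kcal/mol: the difference goes from -3.8 kcal/mol to -2.6 kcal/mol, a change of 1.2 kcal/mol. The count for this class covers 480 pairs built from 376 reactions: a reaction energy shifts by 9.4 kcal/mol in the median, a difference by 0.5 kcal/mol (sizes only); eight in ten differences change by 1.2 kcal/mol at most; for the 372 pairs that can be ranked at B3LYP/def2-SVP, the ranking at B3LYP-D3(BJ)/def2-SVP is the same in 347, reversed in none and too close to call in 25; that count includes this pair. Looking ahead to the next pair of this class, the difference at B3LYP-D3(BJ)/def2-SVP can be put equal to the one at B3LYP/def2-SVP, a rule that is off by 1.2 kcal/mol or less eight times out of ten; the ranking is kept in 347 of 372 ranked pairs; for a single reaction energy the median shift is 9.4 kcal/mol, two times the difference's 0.5 kcal/mol or more; the 1.2 kcal/mol reflects how the differences scatter, not how accurate either level is. The rule, applied to this pair, misses by 1.2 kcal/mol, within the 1.2 kcal/mol allowed; the trifluoromethyl member stays the lower member, at B3LYP/def2-SVP and at B3LYP-D3(BJ)/def2-SVP.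

How often such an estimate holds was counted on some computed cases of the class; for further cases it may hold less often.

The def2-SVP basis is too small for the bonds of oxidised sulfur. The reaction energies are better taken from ωB97M-V/def2-TZVP, which on the same geometries gives -34.2 kcal/mol for the 3-furyl member and -34.3 kcal/mol for the trifluoromethyl member. By those values the two reaction energies are too close to rank.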